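Faced with `CCC[C:1]#[N+:9][S-:8].COC(=O)[C:7]#[C:4]C(F)(F)F>>CCC[c:1]1[n:9][s:8][c:4](C(F)(F)F)[c:7]1C(=O)OC`, the forecaster reasoned that a dipole would add across an electron-poor triple bond in one transition state.

As drawn, from left to right, this step is a 1,3-dipolar cycloaddition of a nitrile sulfide to an alkyne.

Which atoms take part? Partner A is `CCC[C:1]#[N+:9][S-:8]`, which bears C1, S8 and N9, and partner B is `COC(=O)[C:7]#[C:4]C(F)(F)F`, which bears C4 and C7. C1 carries the propyl group, and N9 links it to S8. C7 carries the ester group, and C4 carries the trifluoromethyl group. As drawn, C1 and N9 share a triple bond, and C7 and C4 share another. Bonds C1-C7 and S8-C4 form. The product is a five-membered ring.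

How easy should the step be? The forecaster reasoned that the dipole would donate electron density into the alkyne. A triple bond flanked by two strongly withdrawing groups should be an excellent partner for it. The barrier should lie well below that of an unactivated alkyne.

What should the two new contacts look like at the transition state? The forecaster pictured sulfur as large and soft and expected it to bind from farther away. It expected a short C1-C7 contact between two small, well-matched orbitals and a noticeably longer S8-C4 contact. Both should stay well above their final ring values.

Where should the transition state lie? The finished ring should make the step strongly exothermic, and that should push the transition state toward the reactant side. The forecaster concluded that the long forming bonds pointed the same way and that the transition state would be early.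

How high is the climb? What follows is electronic energy at ωB97M-V/def2-TZVP on geometries from B3LYP-D3(BJ)/def2-SVP in the gas phase wherever nothing else is named, with each barrier counted from the separated molecules. The calculation reports a barrier in electronic energy above the complex of the two partners at ωB97M-V/def2-TZVP//B3LYP-D3(BJ)/def2-SVP in the gas phase that comes to 8.9 kcal/mol. Next comes a barrier in electronic energy above the separated molecules at ωB97M-V/def2-TZVP//B3LYP-D3(BJ)/def2-SVP in the gas phase that comes to 1.3 kcal/mol. The blind forecast of 11.0 kcal/mol for the barrier in electronic energy above the separated molecules at ωB97M-V/def2-TZVP//B3LYP-D3(BJ)/def2-SVP in the gas phase came out 9.7 kcal/mol too high.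

What does the whole step come to? The two sides of the drawn reaction stand apart by a -93.0 kcal/mol reaction energy in electronic energy between the separate, relaxed molecules of the two sides at ωB97M-V/def2-TZVP//B3LYP-D3(BJ)/def2-SVP in the gas phase.

Which way does charge move on the climb? Charges are IAO charges and bond orders are Wiberg bond orders in the IAO basis, at B3LYP-D3(BJ)/def2-SVP. The orbitals at stake are the HOMO of partner A at -5.7 eV at B3LYP-D3(BJ)/def2-SVP and the LUMO of partner B at -2.1 eV at B3LYP-D3(BJ)/def2-SVP. The gap from the HOMO of partner B to the LUMO of partner A at B3LYP-D3(BJ)/def2-SVP, 8.1 eV, is larger than the gap from the HOMO of partner A to the LUMO of partner B at B3LYP-D3(BJ)/def2-SVP, 3.6 eV. In the optimised structure, partner A has given up 0.25 e of charge at the transition state, and partner B has taken up 0.25 e of charge at the transition state. The sulfur atom goes from a charge of -0.15 e on S8 at the reactant end of the path to a charge of 0.10 e on S8 at the transition state. The ester-bearing carbon goes from a charge of -0.03 e on C7 at the reactant end of the path to a charge of -0.11 e on C7 at the transition state.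

What does reaching the saddle point cost each partner? The electronic distortion energy of partner A at B3LYP-D3(BJ)/def2-SVP in the gas phase, 9.2 kcal/mol, is smaller than that of partner B, 11.3 kcal/mol. Set against these costs stands an electronic interaction energy of -23.6 kcal/mol between the two distorted partners at the transition state at B3LYP-D3(BJ)/def2-SVP in the gas phase.

Now the carbon-carbon contact. The ring closes with a C1-C7 distance of 1.45 Å at the product end of the path, and the computed saddle point has a C1-C7 distance of 2.54 Å at the transition state. The forecast of 2.25 Å for C1-C7 came out 0.29 Å too short.

The sulfur end of the ring comes next. There the path finishes with an S8-C4 distance of 1.72 Å at the product end of the path, and its saddle point shows an S8-C4 distance of 2.46 Å at the transition state. The forecast of 2.60 Å for S8-C4 came out 0.14 Å too long, which counts as a hit. The guess that S8-C4 would be noticeably longer than C1-C7 does not hold, however: it is the shorter contact at the transition state.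

How far have the bonds come? The forming pair stands at a C1-C7 bond order of 0.16 and an S8-C4 bond order of 0.32. The two drawn triple bonds stand at a C1-N9 bond order of 2.29 and a C7-C4 bond order of 2.45. C1-C7 has covered 13% of the way to its product bond order, and S8-C4 has covered 26% of the way to its product bond order. The two forming bonds have made 19% of their change in bond order on average. The path has a single stage.

One question remains: the place of the saddle point along the path. The blind forecast that the transition state would be early holds: the saddle point is early.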